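Student: How do these two molecules become a ring, and what does that cost?

Tutor: Which of the two new ring bonds gets going first? Start with the drawing: `Cl[C:8]#[N+:6][O-:9].C/[N:3]=[CH:5]/CC(F)F>>C[N:3]1[C:8](Cl)=[N:6][O:9][C@@H:5]1CC(F)F`. Partner A is `[O-:9][N+:6]#[C:8]Cl`, which bears N6, C8 and O9, and partner B is `C/[N:3]=[CH:5]/CC(F)F`, which bears N3 and C5. The step drawn here, read from left to right, is a 1,3-dipolar cycloaddition of a nitrile oxide to an imine.

Now read the structures. In partner A, C8 carries a chlorine and is triple-bonded to N6, which bears a positive formal charge. N6 is also bonded to O9, which bears a negative formal charge. In partner B, N3 and C5 share a double bond. N3 carries a methyl group, while C5 carries a hydrogen and a methylene group that leads on to a difluoromethyl group. All these groups sit directly on the reacting atoms.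

The product is a five-membered ring, and its atoms run N3, C8, N6, O9, C5. Two bonds form, C8-N3 and O9-C5. N3-C5 drops to a single bond, and C8-N6 drops to a double bond.

What does the transition state look like? There the reacting atoms form a ring of five atoms, and the optimised structure has 2.06 Å for C8-N3 and 2.65 Å for O9-C5 at the transition state. For comparison, the finished ring carries C8-N3 measuring 1.38 Å at the product end of the path and O9-C5 measuring 1.43 Å.

Charges are IAO charges and bond orders are Wiberg bond orders in the IAO basis, at B3LYP-D3(BJ)/def2-SVP. With that settled, how far has each new bond come? C8-N3 has covered 26% of the way to its product bond order at the transition state, and O9-C5 has covered 12% of the way to its product bond order. On average the two forming bonds stand at 19% of their change in bond order, and the saddle point is early.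

Which partner gives electrons to the other? Among the frontier orbitals, the gap from the HOMO of partner A to the LUMO of partner B at B3LYP-D3(BJ)/def2-SVP, 6.7 eV, and the gap from the HOMO of partner B to the LUMO of partner A at B3LYP-D3(BJ)/def2-SVP, 6.8 eV, are about the same. At the saddle point the charges settle the direction: partner A has taken up 0.13 e of charge at the transition state, and partner B has given up 0.13 e of charge at the transition state.

Now back to your sequence. Along the path C8-N3 changes before O9-C5, and the path runs in two stages through a single transition state, with no minimum between them.

What remains is the cost. What follows is electronic energy at ωB97M-V/def2-TZVP on geometries from B3LYP-D3(BJ)/def2-SVP in the gas phase wherever nothing else is named, with each barrier counted from the complex of the two partners. The calculation gives a barrier of 11.6 kcal/mol in electronic energy above the complex of the two partners at ωB97M-V/def2-TZVP//B3LYP-D3(BJ)/def2-SVP in the gas phase.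

And where does the step end? It ends with a reaction energy of -50.7 kcal/mol in electronic energy between the minima at the two ends of the path at ωB97M-V/def2-TZVP//B3LYP-D3(BJ)/def2-SVP in the gas phase.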